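`Cc1cc(C(F)F)c[c:6]([N:8]=[N+:5]=[N-:2])[n:9]1`

What sits on the reacting atoms? C6 of the six-membered ring carries the azide chain, with N8 bound to the ring, N5 in the middle and N2 at the free end. N9 is the ring nitrogen beside C6. A methyl group stands on the other ring carbon next to N9, and a difluoromethyl group stands on the ring carbon across from N9.

What do the structures say about the change? The step as drawn is `Cc1cc(C(F)F)c[c:6]([N:8]=[N+:5]=[N-:2])[n:9]1>>Cc1cc(C(F)F)c[c:6]2[n:8][n:5][n:2][n:9]12`. As drawn, from left to right, this step is an azide-tetrazole ring closure. The new bond is N9-N2, and it closes a ring through C6, N8, N5 and N2. The product has a five-membered ring fused to the six-membered ring.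

How hard should the closure be? The forecaster reasoned that the cost would lie mostly in bending the azide chain and in pressing the lone pair of N9 against the partial negative charge on N2. It expected the growing tetrazole ring to ease the transition state somewhat.

And what should the closure release? The forecaster argued that the difluoromethyl group would draw electron density from N9 and favour the open azide. The methyl group should donate slightly and make up for part of that.

What does the climb cost? Unless something else is named, an energy here is an electronic energy at ωB97M-V/def2-TZVP on geometries from B3LYP-D3(BJ)/def2-SVP in the gas phase and a barrier is counted from the reactant at its lowest located minimum. The calculation gives a barrier that comes to 19.6 kcal/mol in electronic energy above the reactant at its lowest located minimum at ωB97M-V/def2-TZVP//B3LYP-D3(BJ)/def2-SVP in the gas phase. The blind forecast of 23.0 kcal/mol for the barrier in electronic energy above the reactant at its lowest located minimum at ωB97M-V/def2-TZVP//B3LYP-D3(BJ)/def2-SVP in the gas phase was 3.4 kcal/mol too high.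

Does the kind of energy move that figure? With zero-point energy included, the saddle point stands at a barrier that comes to 19.1 kcal/mol in electronic energy with zero-point energy above the reactant at its lowest located minimum at ωB97M-V/def2-TZVP//B3LYP-D3(BJ)/def2-SVP in the gas phase. Enthalpy is the next kind, with a barrier that comes to 18.5 kcal/mol in enthalpy above the reactant at its lowest located minimum at ωB97M-V/def2-TZVP//B3LYP-D3(BJ)/def2-SVP in the gas phase. At B3LYP-D3(BJ)/def2-SVP in the gas phase, enthalpy in place of electronic energy lowers the barrier, counted from the reactant at its lowest located minimum, by 1.1 kcal/mol. Free energy comes next, and the harmonic treatment yields a barrier that comes to 19.6 kcal/mol in free energy (harmonic, 1 atm) above the reactant at its lowest located minimum at ωB97M-V/def2-TZVP//B3LYP-D3(BJ)/def2-SVP in the gas phase. Treating the low modes after Grimme brings a barrier that comes to 19.5 kcal/mol in free energy (low modes after Grimme, 1 atm) above the reactant at its lowest located minimum at ωB97M-V/def2-TZVP//B3LYP-D3(BJ)/def2-SVP in the gas phase.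

The standard state of a free energy for a dissolved species fixes the concentration to which that free energy refers. At the molar standard state, the harmonic treatment comes to a barrier that comes to 19.6 kcal/mol in free energy (harmonic, 1 M) above the reactant at its lowest located minimum at ωB97M-V/def2-TZVP//B3LYP-D3(BJ)/def2-SVP in the gas phase. The low-mode treatment at that standard state arrives at a barrier that comes to 19.5 kcal/mol in free energy (low modes after Grimme, 1 M) above the reactant at its lowest located minimum at ωB97M-V/def2-TZVP//B3LYP-D3(BJ)/def2-SVP in the gas phase.

From where does the count begin? All the barriers so far start at the reactant at its lowest located minimum. The minimum at the reactant end of the path is a starting point of its own, and from there the calculation has a barrier that comes to 19.5 kcal/mol in electronic energy above the minimum at the reactant end of the path at ωB97M-V/def2-TZVP//B3LYP-D3(BJ)/def2-SVP in the gas phase.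

Where does the step lead? The step has a reaction energy of -6.2 kcal/mol in electronic energy between the minima at the two ends of the path at ωB97M-V/def2-TZVP//B3LYP-D3(BJ)/def2-SVP in the gas phase. The step also shows a reaction energy of -5.6 kcal/mol in electronic energy between the reactant and the product, each at its lowest located minimum at ωB97M-V/def2-TZVP//B3LYP-D3(BJ)/def2-SVP in the gas phase. The path has a reaction energy of -0.9 kcal/mol in electronic energy between the minima at the two ends of the path at B3LYP-D3(BJ)/def2-SVP in the gas phase. The blind forecast of -3.0 kcal/mol for the reaction energy in electronic energy between the reactant and the product, each at its lowest located minimum at ωB97M-V/def2-TZVP//B3LYP-D3(BJ)/def2-SVP in the gas phase was 2.6 kcal/mol too high.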